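Start with what sits at the reacting atoms. In `COC[C:7]#[N+:1][S-:3]` a methoxymethyl group stands on C7, and C7 is joined to N1, which carries the formal plus charge. N1 in turn carries S3, the atom with the formal minus charge. In `CC/[CH:8]=[N:2]/C` C8 bears an ethyl group and one hydrogen, and N2 bears a methyl group.

Which bonds change when these two molecules meet? The step as drawn is `COC[C:7]#[N+:1][S-:3].CC/[CH:8]=[N:2]/C>>CC[C@H:8]1[C:7](COC)=[N:1][S:3][N:2]1C`. Two bonds form: C7-C8 and S3-N2. C8-N2 drops to a single bond, and C7-N1, drawn triple on the left, stands double in the product. The ring of the product has five atoms: C7, N1, S3, N2 and C8. The ethyl group stays on C8 and the methoxymethyl group stays on C7.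

The step drawn here, read from left to right, is a 1,3-dipolar cycloaddition of a nitrile sulfide to an imine. This way round is one of two ways in which these two partners could add; calculation alone does not settle which way such partners take in an experiment.

How high is the barrier to this step, and what does the whole step release or cost? The saddle point and the minima on both sides were optimised at B3LYP-D3(BJ)/def2-SVP, and each further level here is a single point on those geometries. From here on, the level is B3LYP-D3(BJ)/def2-SVP in the gas phase, the energies are given in electronic energy and a barrier is counted from the separated molecules, unless something else is named. The climb to the saddle point comes out as a barrier of 11.8 kcal/mol at B3LYP-D3(BJ)/def2-SVP in the gas phase, in electronic energy, above the separated molecules. For the step as a whole the calculation gives a -30.4 kcal/mol reaction energy at B3LYP-D3(BJ)/def2-SVP in the gas phase, in electronic energy, between the separate, relaxed molecules of the two sides.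

What happens to these numbers if the functional stays and the basis set changes? One such level yields a barrier of 12.2 kcal/mol at B3LYP-D3(BJ)/6-31G(d)//B3LYP-D3(BJ)/def2-SVP in the gas phase, in electronic energy, above the separated molecules. Beside it stands a -30.1 kcal/mol reaction energy at B3LYP-D3(BJ)/6-31G(d)//B3LYP-D3(BJ)/def2-SVP in the gas phase, in electronic energy, between the separate, relaxed molecules of the two sides. Set against B3LYP-D3(BJ)/def2-SVP, B3LYP-D3(BJ)/6-31G(d)//B3LYP-D3(BJ)/def2-SVP moves the barrier, counted from the separated molecules, by 0.4 kcal/mol: the two values count as about the same; both barriers are in electronic energy in the gas phase.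

And the third basis set under this functional? Here the climb comes out as a barrier of 14.5 kcal/mol at B3LYP-D3(BJ)/def2-TZVP//B3LYP-D3(BJ)/def2-SVP in the gas phase, in electronic energy, above the separated molecules. The step as a whole has a -27.8 kcal/mol reaction energy at B3LYP-D3(BJ)/def2-TZVP//B3LYP-D3(BJ)/def2-SVP in the gas phase, in electronic energy, between the separate, relaxed molecules of the two sides. Set against B3LYP-D3(BJ)/def2-SVP, B3LYP-D3(BJ)/def2-TZVP//B3LYP-D3(BJ)/def2-SVP raises the barrier, counted from the separated molecules, by 2.7 kcal/mol; both barriers are in electronic energy in the gas phase.

Three levels remain, each with another functional and another basis set. What does M06-2X/6-311+G(d,p) make of this saddle point? Its single point yields a barrier of 17.3 kcal/mol at M06-2X/6-311+G(d,p)//B3LYP-D3(BJ)/def2-SVP in the gas phase, in electronic energy, above the separated molecules, and the step as a whole has a -33.3 kcal/mol reaction energy at M06-2X/6-311+G(d,p)//B3LYP-D3(BJ)/def2-SVP in the gas phase, in electronic energy, between the separate, relaxed molecules of the two sides. Set against B3LYP-D3(BJ)/def2-SVP, M06-2X/6-311+G(d,p)//B3LYP-D3(BJ)/def2-SVP raises the barrier, counted from the separated molecules, by 5.5 kcal/mol; both barriers are in electronic energy in the gas phase.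

Which numbers belong to ωB97X-D/6-311+G(d,p), a level with the same basis set? The climb stands at a barrier of 17.5 kcal/mol at ωB97X-D/6-311+G(d,p)//B3LYP-D3(BJ)/def2-SVP in the gas phase, in electronic energy, above the separated molecules. For the whole step there is a -33.6 kcal/mol reaction energy at ωB97X-D/6-311+G(d,p)//B3LYP-D3(BJ)/def2-SVP in the gas phase, in electronic energy, between the separate, relaxed molecules of the two sides. Set against B3LYP-D3(BJ)/def2-SVP, ωB97X-D/6-311+G(d,p)//B3LYP-D3(BJ)/def2-SVP raises the barrier, counted from the separated molecules, by 5.7 kcal/mol; both barriers are in electronic energy in the gas phase.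

One level is left. How do its numbers read? The saddle point lies at a barrier of 17.0 kcal/mol at ωB97M-V/def2-TZVP//B3LYP-D3(BJ)/def2-SVP in the gas phase, in electronic energy, above the separated molecules. The step as a whole has a -38.7 kcal/mol reaction energy at ωB97M-V/def2-TZVP//B3LYP-D3(BJ)/def2-SVP in the gas phase, in electronic energy, between the separate, relaxed molecules of the two sides. Set against B3LYP-D3(BJ)/def2-SVP, ωB97M-V/def2-TZVP//B3LYP-D3(BJ)/def2-SVP raises the barrier, counted from the separated molecules, by 5.2 kcal/mol; both barriers are in electronic energy in the gas phase.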